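A: Take the step as drawn. `[Ni:1]([CH2:3][CH2:5]c1cc(ccc1N(c1nc(cc(C)n1)C)CC)C(C)(C)C)([Cl:2])<-[P:6](C(C)(C)C)(C(C)(C)C)C(C)(C)C>>[NiH:1]<-1(<-[CH2:3]=[CH:5]1c1c(ccc(C(C)(C)C)c1)N(c1nc(cc(C)n1)C)CC)([Cl:2])<-[P:6](C(C)(C)C)(C(C)(C)C)C(C)(C)C`. Begin at the far end, at the pyrimidine ring with its two methyl groups. What comes next?

B: An amine nitrogen, bonded to that ring, to an ethyl group and to a benzene ring. The benzene ring carries a tert-butyl group, and the ring carbon beside the one bearing nitrogen is bonded to C5. C5 is bonded to C3 and H5, and C3 is bonded to Ni1, where the walk ends. OrbMol v2 (a neural network potential) supplied the geometries and energies.

A: What sits on the metal?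

B: In the starting complex Ni1 holds tri-tert-butylphosphine and chloride. The drawing omits it, but at the start H5 and C5 are already held by Ni1, an agostic contact.

A: And what happens in the step?

B: What happens here is the loss of a beta hydrogen from a nickel alkyl to the metal. As the drawing has it, Ni1-H5 forms while C5-H5 breaks; C5 joins Ni1 as part of the bound alkene.

A: The forecaster saw the structures, the type of step, the method and a remark on the start, and no number. The forecaster read the start as an open nickel alkyl whose C5-H5 contact had already paid for much of the approach, leaving only a short slide of H5 onto Ni1. It took C3 opposite P6 as a pairing of strong donors that kept the starting alkyl somewhat strained, while weak chloride offered H5 a comfortable place opposite. It counted the aryl group on C5 as a help to the forming double bond and a slight weakening of the benzylic C5-H5, yet it feared that the ortho amino group and the bulky phosphine would twist some of that conjugation away. It also judged that the tert-butyl groups on P6 would resist a tightly held alkene. Weighing the broken C5-H5 against the new Ni1-H5 bond and the alkene's hold on the metal, it settled on an end slightly uphill of the start and a small barrier. With the step that level, it placed the saddle late-central, with Ni1-H5 well short of the agostic contact and a little longer than the final hydride bond.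

B: What did the calculation give for the moving hydrogen?

A: In the starting form Ni1-H5 is 1.59 Å, at the top of the barrier 1.42 Å, in the final form 1.42 Å. On Ni1-H5 in the transition structure the forecaster said 1.50 Å, which is 0.08 Å too long. C5-H5 is 1.23 Å in the starting form. The saddle-point length of C5-H5 is left out, as the method fixes it less well.

B: And the carbons and ligands around it?

A: In the starting form Ni1-C5 stands at 2.11 Å. Ni1-C3 is 1.89 Å in the starting form and 2.01 Å at the top of the barrier. In the starting form C3-C5 is 1.47 Å, at the top of the barrier 1.40 Å, in the final form 1.36 Å. Ni1-P6 passes from 2.31 Å in the starting form to 2.24 Å at the top of the barrier and to 2.18 Å in the final form. At the top of the barrier Ni1-Cl2 reads 2.23 Å; it is 2.18 Å in the starting form and 2.25 Å in the final form. At the start C3 stands across Ni1 from P6, at the end the former H5 from Cl2, and no rearranged form was computed.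

B: And the energies?

A: OrbMol v2 approximates ωB97M-V/def2-TZVPD, and a small network taught at this level on like steps corrected its electronic energies. The complex was taken as a singlet throughout. Counting starts at the starting form, in gas-phase electronic energy. The alkyl faces a barrier that comes to 3.2 kcal/mol. The path was traced from a single starting conformer. On the barrier the forecaster offered 5.0 kcal/mol, which is 1.8 kcal/mol too high.

B: Where does the step end?

A: The step ends 1.7 kcal/mol above its start. On the end minus the start the forecaster offered 2.0 kcal/mol, which is 0.3 kcal/mol too high.

B: How far do these figures carry?

A: One barrier of the step, forward or back, lies near the error of the method. Electronic energies contain no zero-point energy, while a hydrogen moves in this step. The reverse barrier stays below one kcal/mol once zero-point energy is added.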